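Which bonds have to break and which have to be made, atom by atom, in `CC(=O)O[C:3]1=[CH:1][CH2:7][O:2][C:6](=O)[CH2:5]1>>CC(=O)O[C:3]([CH:1]=[CH2:7])=[CH2:5].O=[C:6]=[O:2]`?

The step drawn here, read from left to right, is a retro-hetero-Diels-Alder loss of carbon dioxide from a 3,6-dihydro-2-pyranone to a diene.

Two single bonds break, C5-C6 and C7-O2, and no two atoms that stand apart in the reactant become bonded. What has to be made are double bonds between atoms already joined. C5-C3 rises to a double bond. C1-C7 rises to a double bond. O2-C6 rises to a double bond. C3-C1, the one double bond inside the ring, drops to a single bond.

The reactant is a six-membered ring of C3, C1, C7, O2, C6 and C5. C3 carries an acetoxy group, and C1 carries one hydrogen. C5 and C7 are methylene carbons with two hydrogens each. C6 is a carbonyl carbon, and its carbonyl oxygen stands outside the ring. One product is carbon dioxide, built from C6, O2 and that carbonyl oxygen. The other is an open-chain diene whose methylene ends are C5 and C7 and whose inner carbons are C3 and C1.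

The zero of every barrier is the reactant at its lowest located minimum; one level serves throughout, B3LYP-D3(BJ)/def2-SVP, and the energies are electronic; no structure was relaxed in a solvent model: each such model acts on the gas-phase geometries as they are. From the gas phase to a conductor-like polarizable continuum model of toluene this step's barrier goes from 38.0 kcal/mol to 36.4 kcal/mol; the shift with the change of medium is -1.6 kcal/mol. Among the steps counted for the class, 493 in all, this change of medium moves the barrier by -1.2 kcal/mol in the median; -2.2 kcal/mol to -0.4 kcal/mol covers eight of ten steps; this step, itself counted, lies within that span. If a further step of this class is in question, to get the barrier in the conductor-like model of toluene, take 1.2 kcal/mol off the one in the gas phase, plus or minus 1.0 kcal/mol (so far does the span reach from its median); the margin speaks of the shift alone and leaves open whether the continuum model is right; with 1.0 kcal/mol of margin on 1.2 kcal/mol, eight cases of ten share the sign of the shift, while its size runs from -2.2 kcal/mol to -0.4 kcal/mol. Worked through for this step, 38.0 kcal/mol less 1.2 kcal/mol equals 36.8 kcal/mol; in the conductor-like model of toluene the calculation finds 36.4 kcal/mol, a distance of 0.4 kcal/mol, inside the margin; without the 1.2 kcal/mol of the rule the gap is 1.6 kcal/mol.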